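`O=[C:3]1[CH2:5][C@:4](c2ccccc2)(c2ccccc2F)[O:9]1`

Both reactions start from a four-membered lactone ring, and both end with that ring split into carbon dioxide and an alkene that bears two aryl groups on one carbon. The four reacting atoms are C3, C4, C5 and O9 in each case, and a phenyl group stands on C4 in each case. Two bonds break, C5-C3 and C4-O9. C5-C4 rises to a double bond, and O9-C3 rises to a double bond as well.

The one change is the second aryl group on C4: a 2-fluorophenyl group in `O=C1C[C@](c2ccccc2)(c2ccccc2F)O1` and a 3-pyridyl group in `O=C1C[C@](c2ccccc2)(c2cccnc2)O1`. Written out with labels, the two reactions are `O=[C:3]1[CH2:5][C@:4](c2ccccc2)(c2ccccc2F)[O:9]1>>O=[C:3]=[O:9].Fc1ccccc1[C:4](c1ccccc1)=[CH2:5]` and `O=[C:3]1[CH2:5][C@:4](c2ccccc2)(c2cccnc2)[O:9]1>>O=[C:3]=[O:9].c1ccc([C:4](c2cccnc2)=[CH2:5])cc1`. The varied group therefore sits directly on a reacting atom. C4 loses its bond to O9 and becomes one end of the new double bond. C5-C3, the other bond that breaks, does not touch C4, although C5 is next to it.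

Two questions are open at this stage. What does exchanging this one group do to the barrier? And what, if anything, differs between the two saddle points? Throughout, barriers are counted from the reactant at its lowest located minimum; unless something else is named they are given in electronic energy, in the gas phase, at ωB97M-V/def2-TZVP//B3LYP-D3(BJ)/def2-SVP. In the calculation, from the 2-fluorophenyl member to the 3-pyridyl member the barrier in electronic energy above the reactant at its lowest located minimum at ωB97M-V/def2-TZVP//B3LYP-D3(BJ)/def2-SVP in the gas phase goes down by 1.9 kcal/mol, from 36.8 kcal/mol to 34.9 kcal/mol.

Now the transition states, taken one member at a time. For this part of the discussion, by bond order is meant the Wiberg bond order in the IAO basis, by charge the IAO charge, at B3LYP-D3(BJ)/def2-SVP. The bond to ask about at the outset is C4-O9, the one on the carbon that bears the varied group, and its natural partner in the comparison is C5-C3. Which of these two breaking bonds has come further in each member? Computed, at the transition state of the 2-fluorophenyl member, C4-O9 is further along than C5-C3, and at the transition state of the 3-pyridyl member, C4-O9 is further along than C5-C3. As for where the saddle point lies between reactant and product, the transition state is central in both members.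

What do the two breaking bonds and the four reacting atoms look like when the members are set side by side? In the optimised structures, the two members are about the same in the C5-C3 distance, the C4-O9 distance, the charge on C5, the charge on C4, the charge on O9 and the charge on C3, all at the transition state.

There remains the end of the step. Carbon dioxide is common to both product sides, and the alkenes differ in the varied group alone, which now stands on C4 of the double bond. Comparing the two ends, the reaction energy in electronic energy between the separate, relaxed molecules of the two sides at ωB97M-V/def2-TZVP//B3LYP-D3(BJ)/def2-SVP in the gas phase for the 3-pyridyl member, -10.8 kcal/mol, is lower than that for the 2-fluorophenyl member, -9.2 kcal/mol.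

A second comparison of the two barriers closes the case: the barrier in electronic energy above the reactant at its lowest located minimum at B3LYP-D3(BJ)/def2-SVP in the gas phase for the 2-fluorophenyl member, 29.7 kcal/mol, is higher than that for the 3-pyridyl member, 27.5 kcal/mol.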